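`C[CH:7]=[N+:8]=[N-:3].COC[C:9]#[C:2]C`

The ring to keep in view has five atoms, C7, N8, N3, C9 and C2, and on the left of this step they belong to two molecules: `C[CH:7]=[N+:8]=[N-:3].COC[C:9]#[C:2]C>>COC[C:9]1=[C:2](C)[C@H:7](C)[N:8]=[N:3]1`. The step drawn here, read from left to right, is a 1,3-dipolar cycloaddition of a diazo compound to an alkyne.

One molecule is diazoethane. Its reacting part is the chain of C7, N8 and N3, with a formal positive charge on N8 and a formal negative charge on N3. C7 carries a methyl group and a hydrogen. The other molecule is an alkyne with an ether oxygen in its side chain. C2 and C9 are the two carbons of its triple bond; C2 carries a methyl group and C9 carries a methoxymethyl group.

The right side is one neutral molecule, a ring of five atoms with no formal charges. Two bonds are new there: C7-C2 joins the carbon end of the diazo unit to the alkyne carbon with the methyl group, and N3-C9 joins the nitrogen end to the alkyne carbon with the methoxymethyl group. No link between two atoms is gone outright. C7-N8 drops to a single bond. C2-C9, triple on the left, is a double bond on the right. C7 has four single bonds on the right, and the drawing gives this new stereocentre one definite handedness.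

The class is one in which two molecules become one; both reaction energies are differences between the separate, relaxed molecules of the two sides, product side less reactant side; geometries, harmonic frequencies and energies are all computed at B3LYP-D3(BJ)/def2-SVP in the gas phase. In electronic energy the reaction energy is -56.6 kcal/mol, with zero-point energy -51.6 kcal/mol: this step's correction comes to +5.0 kcal/mol. Every vibration keeps some energy even at absolute zero, its zero-point energy; two molecules end as one, so free motion has turned into further vibrations, and the product side holds more zero-point energy. Taking every class together, over 22,029 computed steps in which two molecules become one, none larger than 28 non-hydrogen atoms, around a median of +4.5 kcal/mol, four in five of the corrections lie from +3.4 kcal/mol to +5.6 kcal/mol; a step of an unknown class can go by this: add 4.5 kcal/mol to its electronic reaction energy, give or take 1.1 kcal/mol. That margin comes from the classes counted, most of them cycloadditions, and holds less often outside them. Narrowed to this class (479 counted steps) the median correction is +4.5 kcal/mol and four in five fall between +3.7 kcal/mol and +5.4 kcal/mol; the step told here stands inside that range. For a further step of the class: add 4.5 kcal/mol to its electronic reaction energy to obtain the one with zero-point energy; margin 0.9 kcal/mol, that range's farthest reach from its median; the margins told here describe the correction's spread, not the reaction energy's accuracy. On this step the coarser rule gives -52.1 kcal/mol against -51.6 kcal/mol computed: 0.5 kcal/mol apart, inside the coarser rule's margin of 1.1 kcal/mol. The class's rule on this step: -56.6 kcal/mol plus 4.5 kcal/mol gives -52.1 kcal/mol, 0.5 kcal/mol from the computed -51.6 kcal/mol, inside the class's margin of 0.9 kcal/mol; on this step neither rule is the closer.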